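`C[C:9](=[O:4])[C:1](C1CCC1)=[C:8]=[O:5].FC(F)(F)[CH:10]=[O:3]`

C9 carries a methyl group and the carbonyl oxygen O4. Its neighbour C1 carries a cyclobutyl group and belongs to the ketene unit, in which C8 stands between C1 and O5. In the second molecule, C10 carries a trifluoromethyl group and a hydrogen, and it is double-bonded to O3. The reaction as drawn is `C[C:9](=[O:4])[C:1](C1CCC1)=[C:8]=[O:5].FC(F)(F)[CH:10]=[O:3]>>C[C:9]1=[C:1](C2CCC2)[C:8](=[O:5])[O:3][C@@H:10](C(F)(F)F)[O:4]1`.

The step drawn here, read from left to right, is a [4+2] cycloaddition of an alpha-oxoketene with a carbonyl compound to a 1,3-dioxin-4-one.

Two bonds form, O4-C10 and C8-O3. No bond is drawn as breaking. C9-C1 rises to a double bond, while O4-C9, C1-C8 and C10-O3 each drop to a single bond. O5 stays on C8 as a carbonyl oxygen. C10 keeps its trifluoromethyl group and ends up bonded to both O3 and O4. The drawn product has a six-membered ring with two ring oxygens.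

The forecaster reasoned that C8 would be the most electrophilic site of the system. It reasoned that a lone pair of O3 should attack there, so C8-O3 should form first. The forecaster expected the trifluoromethyl group to make C10 a strong acceptor, and O4-C10 should follow closely. It thought the methyl and cyclobutyl groups would help O4 close onto C10. The forecaster concluded that the step would run in one stage, with no zwitterion on the way. The forecaster pictured a central transition state. It reasoned that the fluorinated aldehyde should keep the barrier low.

What follows is electronic energy at B3LYP-D3(BJ)/def2-SVP in the gas phase wherever nothing else is named, with each barrier counted from the complex of the two partners. Further, by bond order is meant the Wiberg bond order in the IAO basis, by charge the IAO charge.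

The atoms to watch are the pairs O4, C10 and C8, O3: at 2% of the stretch of the path in which the bonds change the electronic energy at B3LYP-D3(BJ)/def2-SVP in the gas phase is 6.7 kcal/mol above the complex of the two partners, with O4-C10 at 2.27 Å (bond order 0.11), C8-O3 at 2.50 Å (0.04).

How high is the barrier? The calculation gives a 9.5 kcal/mol barrier in electronic energy above the complex of the two partners at B3LYP-D3(BJ)/def2-SVP in the gas phase. Beside it stands an 11.6 kcal/mol barrier in electronic energy above the complex of the two partners at ωB97M-V/def2-TZVP//B3LYP-D3(BJ)/def2-SVP in the gas phase. On the height of the barrier, the blind forecast of 11.0 kcal/mol for the barrier in electronic energy above the complex of the two partners at B3LYP-D3(BJ)/def2-SVP in the gas phase lies 1.5 kcal/mol over the calculated value and counts as a hit.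

Where does the transition state lie? The transition state lies at 33% of the stretch of the path in which the bonds change. The blind forecast that the transition state would be central does not hold: judged by how far the bond changes have come, the transition state is early.

Do O4-C10 and C8-O3 change together or one after the other? O4-C10 reaches half of its change at 47% of the stretch of the path in which the bonds change, and C8-O3 reaches half of its change at 54% of that stretch. The blind forecast that C8-O3 would change before O4-C10 along the path is one that the numbers lean against: they put O4-C10 ahead, though not by enough on every measure for a firm call.

How many stages does the path have? The forecast that the path would run in one stage holds: the path has a single stage.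

Then O4-C10 and C8-O3 come up again: at 74% of the stretch of the path in which the bonds change the electronic energy at B3LYP-D3(BJ)/def2-SVP in the gas phase is 13.0 kcal/mol below the complex of the two partners, with O4-C10 at 1.44 Å (bond order 0.89), C8-O3 at 1.47 Å (0.85).

The point at 74% of that stretch is not the path's end: its energy stands 14.1 kcal/mol above the minimum at the product end of the path. The step has a -27.1 kcal/mol reaction energy in electronic energy between the minima at the two ends of the path at B3LYP-D3(BJ)/def2-SVP in the gas phase.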